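A: The problem as it is set: for `C#[C:7][O:1][N:4]=[CH2:3]>>C#[C:7][N+:4]([O-:1])=[CH2:3]`, how high is the barrier, and how long are N4-C7 and O1-C7 at the transition state? The convention comes with the question: unless something else is named, an energy here is an electronic energy at B3LYP-D3/TZVP in the gas phase, and a barrier is counted from the reactant as the data set optimised it on its own. The energies are the RGD1 data set's own, at B3LYP-D3/TZVP; the set assigned the saddle point to this reaction with a trained classifier and reports no path followed from it at a DFT level; bond orders and charges are ours, at B3LYP-D3(BJ)/def2-SVP on the data set's geometries.

B: Begin with the drawings, then. What is bonded to what?

A: In the reactant, C7 is the inner carbon of a terminal ethynyl group and it hangs on O1. O1 is bonded to N4, and N4 carries a double bond to the methylene carbon C3. In the product, C7 sits on N4, N4 bears a formal positive charge and O1 a formal negative one.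

B: So which bonds change as drawn?

A: Two. N4-C7 forms and O1-C7 breaks. O1 and N4 are neighbours on both sides, so the reacting atoms O1, N4 and C7 make a ring of three atoms at the saddle point.

B: What would one expect for the height, with structures alone?

A: The forecaster pictured C7 bridging O1 and N4, with the nitrogen lone pair expected to attack C7 while O1 would keep its electrons. The forecaster reasoned that the pi system of the alkyne carbon could take up some density in a bridged geometry, which should help the shift. It reasoned also that the bond from oxygen to such a carbon should be strong and hard to loosen. The forecaster thought that the unsubstituted methylene end would give no help to the developing charge separation. The barrier was expected to lie above those of ordinary substitutions and below homolysis of the nitrogen-oxygen bond.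

B: And the calculation?

A: For this case the calculation gives a barrier of 62.0 kcal/mol in electronic energy at B3LYP-D3/TZVP in the gas phase (above the reactant as the data set optimised it on its own). On the height: the blind forecast of 42.0 kcal/mol for the barrier in electronic energy at B3LYP-D3/TZVP in the gas phase (above the reactant as the data set optimised it on its own) came out 20.0 kcal/mol too low.

B: What about the two sides against each other?

A: The calculation gives a reaction energy of 8.3 kcal/mol in electronic energy at B3LYP-D3/TZVP in the gas phase (between the molecules of the two sides, each as the data set optimised it on its own). For the way back it gives a reverse barrier of 53.7 kcal/mol in electronic energy at B3LYP-D3/TZVP in the gas phase (above the product as the data set optimised it on its own).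

B: Now the geometry of the three-membered arrangement. What was expected there?

A: The forecaster argued that both partial bonds should be clearly stretched beyond normal single bonds, yet should stay compact. It reasoned that the breaking bond would be somewhat the shorter of the two, since it should begin as the shorter one.

B: What does the saddle point show?

A: The optimised saddle point has 1.51 Å for N4-C7 and 1.49 Å for O1-C7 at the transition state. For the forming bond, the forecast of 1.92 Å for N4-C7 came out 0.41 Å too long. For the breaking bond, the forecast of 1.86 Å for O1-C7 came out 0.37 Å too long.

B: Lengths alone say nothing of how much bonding is there. Which measure do you use?

A: A word on definitions: charges are IAO charges and bond orders are Wiberg bond orders in the IAO basis, at B3LYP-D3(BJ)/def2-SVP on the data set's geometries. The calculation gives a bond order of 0.69 for N4-C7 at the transition state and a bond order of 0.71 for O1-C7.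

B: And the position of the saddle point between the two sides?

A: By the bond orders, on average the two forming and breaking bonds stand at 53% of their change in bond order, and the transition state is central.

B: Is charge already separated in the ring?

A: The calculation puts a charge of -0.29 e on O1 at the transition state, beside a charge of 0.14 e on N4 and a charge of 0.16 e on C7.

In short: a barrier of 62.0 kcal/mol in electronic energy at B3LYP-D3/TZVP in the gas phase (above the reactant as the data set optimised it on its own); N4-C7 at 1.51 Å and O1-C7 at 1.49 Å at the transition state.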